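The bonds to be made and broken are read from the drawn reaction, `[OH+]=C([CH:3]=[CH2:7])/[C:9](Cl)=[CH:8]/F>>OC1=[C:9](Cl)[C@@H:8](F)[CH2:7][CH+:3]1`. The step drawn here, read from left to right, is a Nazarov cyclisation.

C7-C8 is the one bond that forms, and no bond is drawn as breaking outright. C7-C3 drops to a single bond, and C9-C8 drops to a single bond. All three belong to one open-chain cation, `[CH2:7]=[CH:3]C(=[OH+])/[C:9](Cl)=[CH:8]/F`, a ketone carrying a proton on its oxygen, and that oxygen holds the formal positive charge. The central carbon, which bears this oxygen, carries two alkenyl arms. One arm has no halogen: C3 bears one hydrogen and is bonded to the central carbon, and C7 is a methylene end with two hydrogens. The other arm is halogenated: C9 bears chlorine and is bonded to the central carbon, and C8 bears one hydrogen and one fluorine. Across the double bond between C9 and C8, the fluorine is drawn trans to the central carbon, which places it on the same side as the chlorine. The two reacting ends are thus C7 and C8, the outer carbons of the two arms.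

The product, `OC1=[C:9](Cl)[C@@H:8](F)[CH2:7][CH+:3]1`, is a cation with a new five-membered carbon ring, closed by the new bond C7-C8. In it C7 is a ring methylene, and C8 is a stereocentre drawn with one configuration, bearing fluorine and hydrogen. C9 keeps its chlorine and has a double bond to the former central carbon, which now bears a hydroxyl group. The formal positive charge stands on C3, which bears one hydrogen.

On geometries from B3LYP-D3(BJ)/def2-SVP throughout: electronic energies in the gas phase, with barriers from the reactant at its lowest located minimum. This step's barrier reads 19.3 kcal/mol at B3LYP-D3(BJ)/def2-SVP and 18.4 kcal/mol at B3LYP-D3(BJ)/def2-TZVP, a move by -0.9 kcal/mol. For that change the class's median is -0.4 kcal/mol over 130 steps computed alike; eight of ten lie between -1.5 kcal/mol and +0.2 kcal/mol; this step lies inside that span. A small median move, -0.4 kcal/mol: what counts on a next step of this class computed alike is the allowance, 1.1 kcal/mol around the barrier at B3LYP-D3(BJ)/def2-SVP with the median added: it held in eight of ten or more of these steps. On this step itself 19.3 kcal/mol with the median added gives 18.9 kcal/mol, 0.5 kcal/mol from the 18.4 kcal/mol at B3LYP-D3(BJ)/def2-TZVP: within that allowance; without the median added the miss is 0.9 kcal/mol; this step is one of the 130 steps counted.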